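Let us start with what is on the board. On one side we have `CS[CH:4]=[C:7]=O`: C4 carries a methylthio group and one hydrogen, and it is doubly bonded to C7, the central carbon of the ketene, which also carries an oxygen. On the other side stands `Fc1cc(F)cc([CH:3]=[O:2])c1`: C3 is the aldehyde carbon, it carries a phenyl ring with two fluorine atoms, and it is doubly bonded to O2.

If these two molecules join, C4-C3 forms and C7-O2 forms. C4-C7 drops to a single bond, and C3-O2 drops to a single bond. The product is a lactone with a four-membered ring. C4 keeps its methylthio group and C3 keeps its aryl ring, and each of these atoms is now a stereocentre.

Here the road forks. Both paths make the same bonds, and we call each by the name of its product. The trans lactone path is `CS[CH:4]=[C:7]=O.Fc1cc(F)cc([CH:3]=[O:2])c1>>CS[C@H:4]1[C:7](=O)[O:2][C@@H:3]1c1cc(F)cc(F)c1`. The cis lactone path is `CS[CH:4]=[C:7]=O.Fc1cc(F)cc([CH:3]=[O:2])c1>>CS[C@H:4]1[C:7](=O)[O:2][C@H:3]1c1cc(F)cc(F)c1`.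

What should we look for before we see any numbers? The forecaster pictured the aldehyde coming in crossed over the ketene. It reasoned that the aryl ring would then lie over the ketene framework on the side of the methylthio group. The forecaster argued that the soft sulfur and the flat ring would gain a stabilising contact in that arrangement. It reasoned that this arrangement would lead to the cis lactone. The trans approach would keep the two groups apart but would forgo that contact. The forecaster judged that any repulsion on the cis side would be small. The forecaster expected that the cis lactone path would have the lower barrier and would lie below the other by a definite gap.

Now to the energies: barriers are counted from the separated molecules; unless something else is named they are given in electronic energy, in the gas phase, at ωB97M-V/def2-TZVP//B3LYP-D3(BJ)/def2-SVP. The blind forecast that the cis lactone path would have the lower barrier does not hold: the barrier in electronic energy above the separated molecules at ωB97M-V/def2-TZVP//B3LYP-D3(BJ)/def2-SVP in the gas phase on the cis lactone path, 23.0 kcal/mol, is higher than that on the trans lactone path, 20.8 kcal/mol. On the size of the difference, the blind forecast of 1.5 kcal/mol for the gap by which the cis lactone path would lie below the other, both barriers taken in electronic energy above the separated molecules at ωB97M-V/def2-TZVP//B3LYP-D3(BJ)/def2-SVP in the gas phase, came out 3.7 kcal/mol too large.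

Putting the two paths next to each other, the barrier in electronic energy above the separated molecules at ωB97M-V/def2-TZVP//B3LYP-D3(BJ)/def2-SVP in the gas phase of the trans lactone path lies 2.2 kcal/mol below that of the cis lactone path. The trans lactone path is favoured over the cis lactone path, of the paths computed. We can also read the barriers a second way. The barrier in electronic energy above the separated molecules at B3LYP-D3(BJ)/def2-SVP in the gas phase on the trans lactone path, 12.6 kcal/mol, is lower than that on the cis lactone path, 15.0 kcal/mol.

And what about the two lactones themselves? The reaction energy in electronic energy between the separate, relaxed molecules of the two sides at ωB97M-V/def2-TZVP//B3LYP-D3(BJ)/def2-SVP in the gas phase on the cis lactone path, -29.8 kcal/mol, and that on the trans lactone path, -29.8 kcal/mol, are about the same.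

Let us walk up to the saddle point on each path. For this part of the discussion, bond orders are Wiberg bond orders in the IAO basis and charges are IAO charges, at B3LYP-D3(BJ)/def2-SVP. The transition state is early in both paths. We take the two new bonds on each path in turn. At the transition state of the trans lactone path, C7-O2 is further along than C4-C3. In the same way, at the transition state of the cis lactone path, C7-O2 is further along than C4-C3. The two paths are about the same in the share of its change in bond order that C4-C3 has made, the share of its change in bond order that C7-O2 has made, the charge on C7 and the charge on C3, all at the transition state.

Where, then, do the two saddle points differ? We begin at C4, the atom that carries the methylthio group. The charge on C4 at the transition state of the cis lactone path, -0.42 e, is more positive than that at the transition state of the trans lactone path, -0.46 e. Next comes O2, the aldehyde oxygen. The charge on O2 at the transition state of the cis lactone path, -0.37 e, is more negative than that at the transition state of the trans lactone path, -0.32 e.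

Does the charge on O2 go along with the barrier here?

In this pair the lower barrier in electronic energy above the separated molecules at ωB97M-V/def2-TZVP//B3LYP-D3(BJ)/def2-SVP in the gas phase goes with the less negative charge on O2 at the transition state.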